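At the moving bond of `c1c(cccc1Cl)COc1c[c:5](cc(c1)C)[N:4]([CH3:3])[C:2]([CH2:1]OC)=[O:6]`, case A, C2 carries O6 and a methoxymethyl group through C1, while N4 carries the methyl group C3 and a benzene ring entered at C5. That ring bears a methyl group and a benzyloxy group whose own ring holds a chlorine atom, and an unsubstituted ring carbon lies between each of these groups and C5. Around the corresponding bond of `[CH3:11][N:7]([C:10](=[O:8])c1oc(cc1)-c1c(cccc1)Cl)[c:9]1c(cccc1C)C`, case B, C10 carries O8 and a furan ring, which in turn bears a chlorophenyl group, while N7 carries the methyl group C11 and a benzene ring entered at C9. Both ring carbons beside C9 hold methyl groups. In each the step is a turn about the carbon-nitrogen bond in an N-aryl amide. What is alike is the set of partners at the axis: in each drawing the carbonyl carbon is joined to nitrogen, and that nitrogen holds a methyl group and a benzene ring. The origin of energies and geometries is OrbMol v2, which is a neural network potential. What differs is the group on the carbonyl carbon, an open chain in case A and an aromatic furan ring in case B, and the ring carbons beside the nitrogen-bearing position, which carry hydrogen in case A and methyl groups in case B. A single way over the top was computed per molecule, and others may exist. The account takes case A first and case B after it.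

In the form it leaves C3 of case A stands on the side of O6, and in the form it reaches C5 does. C2-N4 of case A is 1.36 Å in the form it leaves, 1.44 Å in the transition state and 1.37 Å in the form it reaches. The group joined through C1-C2 of case A turns as well, and the group joined through N4-C5 of case A turns as well. Gas-phase electronic energy is meant, counted from the first minimum. The path crosses a 15.0 kcal/mol barrier for case A. A single starting conformer stands behind each barrier. The end of case A lies 1.7 kcal/mol above the start.

The side of O8 of case B is held by C11 in the form it leaves and by C9 in the form it reaches. C10-N7 of case B goes from 1.36 Å in the form it leaves to 1.43 Å at the saddle point and to 1.36 Å in the form it reaches. C9-N7 of case B turns as well on the way. The path climbs to a saddle point 21.5 kcal/mol above the start for case B. The step of case B ends 5.2 kcal/mol above its start. OrbMol v2 approximates ωB97M-V/def2-TZVPD. Set side by side, the paths share the kind of axis and part in the group on the carbonyl carbon and in the ring on nitrogen. Case A passes over a barrier 6.5 kcal/mol lower than that of case B. The furan ring stands where case A has its methoxymethyl group, and the methyl groups flanking C9 have no counterpart at the carbons flanking C5. These are different molecules, so a gap in barrier need not come from the axis alone.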